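`Fc1cccc([N:2]=[N+:1]=[N-:4])c1.C[C:9]#[C:5]Br>>C[c:9]1[n:4][n:1][n:2](-c2cccc(F)c2)[c:5]1Br`

`CC(C)(C)[N:2]=[N+:1]=[N-:4].C[C:9]#[C:5]Br>>CC(C)(C)[n:2]1[n:1][n:4][c:9](C)[c:5]1Br`

Each of the two reactions drawn here, read from left to right, is a 1,3-dipolar cycloaddition of an azide to an alkyne.

In both reactions the same alkyne meets an organic azide, and the same positions react. The alkyne is a three-carbon chain capped with bromine: C5 carries the bromine, C9 carries a methyl group, and C5-C9 is the triple bond between them. The azide is an unbranched chain of three nitrogens, with the organic group on N2, the formal positive charge on the central N1 and the formal negative charge on the terminal N4. In each member two new bonds form, N2-C5 and N4-C9. As drawn, no bond breaks: the three nitrogens stay linked to one another, C5 stays linked to C9, and C5-C9 is a ring bond in the product. One group is changed, and it sits directly on N2, an atom that gains a bond. In the 3-fluorophenyl member N2 is attached to a benzene ring, with fluorine meta to the attachment carbon; in the tert-butyl member N2 is attached to a carbon carrying three methyl groups. Each product is a triazole, a five-membered ring of three nitrogens and two carbons. In it, the bromine remains on C5, the methyl group on C9 and the changed group on N2.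

The geometries come from B3LYP-D3(BJ)/def2-SVP for both levels; either member's barrier starts from the separated molecules; electronic energy and the gas phase hold for every barrier here; gaps of 1.0 kcal/mol or less are left uncalled. At B3LYP-D3(BJ)/def2-SVP, the 3-fluorophenyl member has a barrier of 15.6 kcal/mol and the tert-butyl member one of 16.3 kcal/mol: the two lie 0.7 kcal/mol apart, too close to call. For the 3-fluorophenyl member the barrier at B3LYP-D3(BJ)/def2-TZVP is 18.6 kcal/mol, for the tert-butyl member it is 20.0 kcal/mol; between the two lies a gap of 1.4 kcal/mol, the 3-fluorophenyl member being the lower. The barriers move by +3.0 kcal/mol for the 3-fluorophenyl member and by +3.7 kcal/mol for the tert-butyl member between B3LYP-D3(BJ)/def2-SVP and B3LYP-D3(BJ)/def2-TZVP; the tert-butyl member's barrier less the 3-fluorophenyl member's makes a gap of +0.7 kcal/mol before the change and of +1.4 kcal/mol after, a move of 0.7 kcal/mol. Among 420 counted pairs that 327 reactions of the class form, 3.9 kcal/mol is the median size of a barrier's move and 0.3 kcal/mol that of a gap's; eight of ten gaps move by 0.7 kcal/mol or less; the order that is called at B3LYP-D3(BJ)/def2-SVP, in 226 pairs, stands at B3LYP-D3(BJ)/def2-TZVP in 183, is turned round in 1 and is too close to call in 42; the count holds this pair too. For a further pair of this class, what the gap is at B3LYP-D3(BJ)/def2-SVP serves as the estimate at B3LYP-D3(BJ)/def2-TZVP, and 0.7 kcal/mol is what eight of ten keep within; a single barrier is another matter: its median move, 3.9 kcal/mol, is at least twice the gap's, 0.3 kcal/mol; what is counted is how the change of level carries through a pair, not the error of either level. This pair's own move of the gap, 0.7 kcal/mol, lies within the 0.7 kcal/mol of eight in ten; the order of the two is too close to call at B3LYP-D3(BJ)/def2-SVP and called at B3LYP-D3(BJ)/def2-TZVP, with the 3-fluorophenyl member the lower.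

How often such an estimate holds was counted on some computed cases of the class; for further cases it may hold less often.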